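Which orientation of the alkyne gives the smaller barrier when the nitrone `C/[N+:4]([O-:6])=[CH:8]/C1CC1` adds to `c1coc([C:3]#[CH:9])c1`?

Start with the groups on the reacting atoms. In the nitrone, N4 carries a methyl group and the formal positive charge, and O6 bears the formal negative charge. N4 is doubly bonded to C8, and C8 carries the cyclopropyl group and one hydrogen. In the alkyne, C3 carries the furan ring and C9 carries only hydrogen, with a triple bond between them. The two ends of the nitrone, C8 and O6, must each find one alkyne carbon, and that choice is the fork. Either way a five-membered ring of N4, O6, C8, C3 and C9 closes.

The path named substituted carbon at oxygen is drawn as `C/[N+:4]([O-:6])=[CH:8]/C1CC1.c1coc([C:3]#[CH:9])c1>>C[N:4]1[O:6][C:3](c2ccco2)=[CH:9][C@H:8]1C1CC1`. Here C8-C9 forms and O6-C3 forms, and the furan-bearing carbon ends up bonded to oxygen in `CN1OC(c2ccco2)=C[C@H]1C1CC1`. The path named substituted carbon at carbon is drawn as `C/[N+:4]([O-:6])=[CH:8]/C1CC1.c1coc([C:3]#[CH:9])c1>>C[N:4]1[O:6][CH:9]=[C:3](c2ccco2)[C@H:8]1C1CC1`. Here C8-C3 forms and O6-C9 forms, and the furan-bearing carbon ends up bonded to C8 in `C[N:4]1[O:6][CH:9]=[C:3](c2ccco2)[C@H:8]1C1CC1`. On both paths C8-N4 drops to a single bond, and the triple bond of the alkyne becomes a double bond.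

From the structures alone one would expect a clear choice. The forecaster mistakenly reasoned that the filled frontier orbital of the nitrone would have its larger lobe on C8, though in a nitrone that lobe is on the oxygen. It reasoned that the empty orbital of the alkyne would have its larger lobe on C9. On the forecaster's premises, the best orbital match should then join C8 to C9 and leave O6 to bond to C3. The forecaster argued that this orientation would also put the furan ring in conjugation with the new carbon-carbon double bond. The forecaster argued that joining the cyclopropyl-bearing C8 to the bare C9 would keep two substituents from meeting across the forming bond. The small oxygen end was thought to tolerate the substituted carbon easily. The opposite orientation was thought to go against both arguments. The forecaster expected that the substituted carbon at oxygen path would have the lower barrier. The forecaster judged that the electronic bias would be real but not enormous, and it thought that the cyclopropyl group would add a moderate effect.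

Energies are given in electronic energy at ωB97M-V/def2-TZVP//B3LYP-D3(BJ)/def2-SVP in the gas phase and a barrier is counted from the separated molecules, unless something else is named. The blind forecast that the substituted carbon at oxygen path would have the lower barrier does not hold: the barrier in electronic energy above the separated molecules at ωB97M-V/def2-TZVP//B3LYP-D3(BJ)/def2-SVP in the gas phase on the substituted carbon at carbon path, 10.1 kcal/mol, is lower than that on the substituted carbon at oxygen path, 13.5 kcal/mol. On the size of the separation, the blind forecast of 3.0 kcal/mol for the gap by which the substituted carbon at oxygen path would lie below the other, both barriers taken in electronic energy above the separated molecules at ωB97M-V/def2-TZVP//B3LYP-D3(BJ)/def2-SVP in the gas phase, came out 6.4 kcal/mol too large.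

Now to the saddle points themselves. On each path the reacting atoms form a ring of five atoms at the transition state. As for the position along the path, the transition state is early in both paths. The orientation that joins C8 to C9 has a saddle point with lengths of 2.13 Å for C8-C9 and 2.27 Å for O6-C3 at the transition state of the substituted carbon at oxygen path. The orientation that joins C8 to C3 has a saddle point with lengths of 2.28 Å for C8-C3 and 2.01 Å for O6-C9 at the transition state of the substituted carbon at carbon path.

How far have the forming bonds come? Bond orders are Wiberg bond orders in the IAO basis, at B3LYP-D3(BJ)/def2-SVP. The mean share of their change in bond order that the two forming bonds have made at the transition state of the substituted carbon at oxygen path, 30%, and that at the transition state of the substituted carbon at carbon path, 31%, are about the same. Within the second path, at the transition state of the substituted carbon at carbon path, O6-C9 and C8-C3 are about equally far along. For the balance between the two forming bonds on each path, the synchronicity at the transition state of the substituted carbon at oxygen path, 0.78, is smaller than that at the transition state of the substituted carbon at carbon path, 0.93.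

Setting the two paths side by side, the substituted carbon at carbon path is favoured over the substituted carbon at oxygen path, of the paths computed. In numbers, the barrier in electronic energy above the separated molecules at ωB97M-V/def2-TZVP//B3LYP-D3(BJ)/def2-SVP in the gas phase of the substituted carbon at carbon path lies 3.4 kcal/mol below that of the substituted carbon at oxygen path.

What about the two products? The reaction energy in electronic energy between the separate, relaxed molecules of the two sides at ωB97M-V/def2-TZVP//B3LYP-D3(BJ)/def2-SVP in the gas phase on the substituted carbon at oxygen path, -52.1 kcal/mol, and that on the substituted carbon at carbon path, -52.5 kcal/mol, are about the same.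

One pair of barriers remains. The barrier in electronic energy above the separated molecules at B3LYP-D3(BJ)/def2-SVP in the gas phase on the substituted carbon at oxygen path, 8.4 kcal/mol, is higher than that on the substituted carbon at carbon path, 5.2 kcal/mol.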